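`C[Si](C)(C)C[CH2:9][C:4]Cl`

C4 carries a chlorine atom; its neighbour C9 carries H9, a second hydrogen and a methylene group, and that methylene group bears the trimethylsilyl group: `C[Si](C)(C)C[CH2:9][C:4]Cl>>C[Si](C)(C)C/[CH:9]=[CH:4]\Cl`.

The step drawn here, read from left to right, is a 1,2-shift of hydrogen in a singlet carbene.

What is the reactant? It is `C[Si](C)(C)C[CH2:9][C:4]Cl`, a neutral molecule with a chain of three carbons that runs from silicon to C4. Silicon carries three methyl groups and the methylene end of that chain. At the other end, C4 has two bonds and no hydrogen: one to chlorine and one to C9. C9 has four bonds, all of them single.

Where does silicon stand relative to the reacting atoms? Silicon is bonded to neither C4 nor C9, and the methylene carbon lies between silicon and C9. Chlorine is the one atom other than carbon and hydrogen attached to a reacting atom.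

Which bonds change? H9 changes its carbon: H9-C9 breaks and H9-C4 forms. Between the same two carbons, C9-C4 rises to a double bond. The second hydrogen on C9, the chlorine on C4, the methylene group and the trimethylsilyl group all keep their bonds.

What is new in the product? The product is `C[Si](C)(C)C/[CH:9]=[CH:4]\Cl`, an isomer of the reactant, since the drawn step adds no atom and removes none. C4 now bears the former H9 beside its chlorine, and C9 bears one hydrogen beside the methylene group. Across the new double bond, chlorine and the methylene group are drawn cis.

Counted from the reactant at its lowest located minimum; in this class one molecule passes through the saddle point; all at B3LYP-D3(BJ)/def2-SVP, geometries and harmonic frequencies too, as an ideal gas at 298.15 K and 1 atm.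

The Gibbs free energy of activation is the electronic barrier plus the changes in zero-point energy and thermal enthalpy, plus the entropy term, which is minus the temperature times the change in entropy.

In electronic energy 4.8 kcal/mol, in free energy 3.3 kcal/mol: this reaction's correction comes to -1.5 kcal/mol.

117 reactions of the class are counted: their median correction is -1.6 kcal/mol, and four of five run from -2.6 kcal/mol to -0.8 kcal/mol; here it lies inside that range.

Among these reactions a correction of -1.6 kcal/mol brought the electronic barrier to the one in free energy, within a margin of 1.0 kcal/mol, in at least four cases in five.

Here: 4.8 kcal/mol less 1.6 kcal/mol leaves 3.2 kcal/mol, against 3.3 kcal/mol computed: 0.1 kcal/mol apart, inside the margin.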